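Start with the drawing: `CCC/[C:6](C)=[S+:2]/[O-:3].C[C:8]#[C:1]c1ncco1>>CCC[C@:6]1(C)[S:2][O:3][C:1](c2ncco2)=[C:8]1C`. On the left stands a sulfur compound with a carbon-sulfur double bond, C6-S2, and an oxygen, O3, on the sulfur. C6 carries a methyl group and a propyl group. S2 is drawn with a formal plus charge and O3 with a formal minus charge, and C6, S2 and O3 make a chain of three atoms. The other molecule is an alkyne with a triple bond, C8-C1. C8 carries a methyl group. C1 carries an oxazole ring, joined through the ring carbon that stands between the nitrogen and the oxygen of that ring.

Now read across to the product. The two ends of the chain meet the two ends of the triple bond: C6 is bonded to C8, the carbon with the methyl group, and O3 is bonded to C1, the carbon with the oxazole ring. The result is a five-membered ring of C6, S2, O3, C1 and C8, and two bonds form, C6-C8 and O3-C1. The drawn product carries no formal charges on sulfur or oxygen. C6-S2 drops to a single bond, and C8-C1 drops to a double bond, which stays in the new ring with the oxazole ring on one end and the methyl group on the other. C6 now holds four different groups, methyl, propyl, S2 and C8, and the product is drawn as one mirror form at that carbon. The oxazole ring comes through unchanged as drawn.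

No structure was relaxed in a solvent: each number there rests on single points at the gas-phase geometries and is set against the gas phase; energies are electronic, at B3LYP-D3(BJ)/def2-SVP, the barrier counted from the complex of the two partners; 0.5 kcal/mol or less counts as about the same. In the calculation, this ring closure has a barrier of 26.4 kcal/mol in the gas phase. The ring of five atoms at the saddle point is C6, S2, O3, C1 and C8. With the conductor-like model, acetonitrile lowers the barrier by 0.7 kcal/mol; toluene lowers it by 0.2 kcal/mol: the second counts as about the same as in the gas phase. The methyl and propyl groups on C6 carry none of the bonds that change. With SMD, acetonitrile lowers the barrier by 0.7 kcal/mol; toluene raises it by 0.2 kcal/mol: the second counts as about the same as in the gas phase. Which of the two continuum models is used, the conductor-like one or SMD, moves the barrier by no more than 0.5 kcal/mol for either solvent. The charges are IAO charges. The labelled atoms are C6, S2 and O3 of the sulfur compound and C8 and C1 of the alkyne: at them C6-C8 and O3-C1 form, C6-S2 drops to a single bond, C8-C1 drops to a double bond, and S2-O3 is drawn single on both sides. Signs aside, the labelled atoms bear 0.41 e less charge at the transition state than at the reactant end of the path. In every 100 steps computed alike whose labelled atoms bear over 0.10 e less charge, signs aside, at the transition state, acetonitrile in the conductor-like model lowers the barrier in 31, raises it in 34 and leaves it about the same in 35: this step belongs to the 31 with the lower barrier; in SMD acetonitrile lowers this step's barrier.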